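Let us start with what the forecaster could see: the two drawn molecules, the product, the list of bonds that change, the method and the questions asked. What it could not see is any number from the calculation. On the board, partner A is `COc1ccc([CH:9]=[N+:8]=[N-:3])cc1`, which bears N3, N8 and C9, and partner B is `[CH2:2]=[CH:1]SC`, which bears C1 and C2. The product is `COc1ccc([C@H:9]2[N:8]=[N:3][CH2:2][C@H:1]2SC)cc1`, a five-membered ring as drawn. C9-C1 forms and N3-C2 forms, and the methylthio group stands on C1.

Now the forecast. The forecaster pictured both new bonds closing in a single transition state. It reasoned that the methoxy-bearing aryl group pushes electron density toward C9, and it thought that both partners are rich in electrons, so that the orbital match would be only moderate. The forecaster argued that conjugation with the aryl ring should stabilise the diazo compound and make it react sluggishly, so it expected the barrier to lie somewhat above that of a simple diazoalkane addition. On the geometry, the forecaster judged the carbon-carbon contact to be the stronger interaction, though it thought that the methylthio group on C1 would stretch it slightly. It expected the nitrogen-carbon contact to be the longer of the two, since the forecaster assumed that the terminal nitrogen binds weakly until far along the path. The forecaster reasoned that both forming bonds would still be beyond their final lengths and that ring formation should release energy, so it expected the transition state to come early.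

We turn to the calculation, and we begin with the geometry of the saddle point, where the reacting atoms form a ring of five atoms. The optimised structure has C9-C1 at 2.34 Å at the transition state. On that carbon-carbon distance, the forecast of 2.25 Å for C9-C1 came out 0.09 Å too short, which counts as a hit. The other contact appears with N3-C2 at 2.12 Å. The forecast of 2.55 Å for N3-C2 came out 0.43 Å too long.

How far have the bonds come at this point? A word on definitions before we answer: the charges are IAO charges and the bond orders are of Wiberg's kind, in the IAO basis, at B3LYP-D3(BJ)/def2-SVP. By that count, C9-C1 has covered 33% of the way to its product bond order at the transition state, and N3-C2 has covered 39% of the way to its product bond order. Averaging is done for us: the two forming bonds have made 36% of their change in bond order on average. Regarding the position of the saddle point along the path, the blind forecast that the transition state would be early holds: this is an early transition state.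

That leaves the height of the climb, and we need a convention for it: the level is B3LYP-D3(BJ)/def2-TZVP//B3LYP-D3(BJ)/def2-SVP in the gas phase and the energies are given in free energy (low modes after Grimme, 1 M), unless something else is named; a barrier is counted from the complex of the two partners. In the calculation we find a barrier of 22.9 kcal/mol in free energy (low modes after Grimme, 1 M) above the complex of the two partners at B3LYP-D3(BJ)/def2-TZVP//B3LYP-D3(BJ)/def2-SVP in the gas phase. For the height, then: the blind forecast of 23.0 kcal/mol for the barrier in free energy (low modes after Grimme, 1 M) above the complex of the two partners at B3LYP-D3(BJ)/def2-TZVP//B3LYP-D3(BJ)/def2-SVP in the gas phase came out 0.1 kcal/mol too high, which counts as a hit.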